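`FC(F)(F)/[CH:2]=[CH:1]/[CH:8]=[CH2:3].FC(F)[CH:7]=[O:5]`

Start with what hangs on the reacting atoms. A trifluoromethyl group sits directly on C2, one end of the diene, while the other end, C3, is a plain methylene end. A difluoromethyl group sits directly on C7, the aldehyde carbon, and O5 is the oxygen on that same carbon.

The step as drawn is `FC(F)(F)/[CH:2]=[CH:1]/[CH:8]=[CH2:3].FC(F)[CH:7]=[O:5]>>FC(F)[C@@H:7]1[CH2:3][CH:8]=[CH:1][C@@H:2](C(F)(F)F)[O:5]1`.

As drawn, from left to right, this step is a hetero-Diels-Alder reaction of a diene with a heterodienophile.

Two bonds form, C3-C7 and C2-O5, and a six-membered ring closes. C8-C1 rises to a double bond. C1-C2 drops to a single bond, C3-C8 drops to a single bond, and C7-O5 drops to a single bond. The saddle point in question is the exo one.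

Anyone planning this ring wants one number in the notebook. How high is the climb to this saddle point? And which number is meant by "the barrier", once the kind of energy or the method is changed?

What follows is electronic energy at ωB97M-V/def2-TZVP on geometries from B3LYP-D3(BJ)/def2-SVP in the gas phase, with each barrier counted from the separated molecules, wherever nothing else is named. On that footing the calculation gives a 22.2 kcal/mol barrier at ωB97M-V/def2-TZVP//B3LYP-D3(BJ)/def2-SVP in the gas phase, in electronic energy, above the separated molecules.

Now walk through the kinds of energy for the same saddle point. Zero-point energy comes in next, and the barrier stands as a 24.3 kcal/mol barrier at ωB97M-V/def2-TZVP//B3LYP-D3(BJ)/def2-SVP in the gas phase, in electronic energy with zero-point energy, above the separated molecules. The enthalpy of activation is the heat content of the saddle point minus that of the separated molecules. Enthalpy brings a 23.2 kcal/mol barrier at ωB97M-V/def2-TZVP//B3LYP-D3(BJ)/def2-SVP in the gas phase, in enthalpy, above the separated molecules. Free energy brings a 38.2 kcal/mol barrier at ωB97M-V/def2-TZVP//B3LYP-D3(BJ)/def2-SVP in the gas phase, in free energy (harmonic, 1 atm), above the separated molecules. Handling the low modes separately leads to a 38.7 kcal/mol barrier at ωB97M-V/def2-TZVP//B3LYP-D3(BJ)/def2-SVP in the gas phase, in free energy (low modes after Grimme, 1 atm), above the separated molecules. The standard state is the remaining choice, and the harmonic treatment then comes out as a 36.3 kcal/mol barrier at ωB97M-V/def2-TZVP//B3LYP-D3(BJ)/def2-SVP in the gas phase, in free energy (harmonic, 1 M), above the separated molecules. With the low modes handled separately, the entry is a 36.8 kcal/mol barrier at ωB97M-V/def2-TZVP//B3LYP-D3(BJ)/def2-SVP in the gas phase, in free energy (low modes after Grimme, 1 M), above the separated molecules.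

The corrections can also be read on the level that produced the geometries, where at B3LYP-D3(BJ)/def2-SVP in the gas phase, electronic energy with zero-point energy in place of electronic energy raises the barrier, counted from the separated molecules, by 2.1 kcal/mol. A second such shift concerns free energy: at B3LYP-D3(BJ)/def2-SVP in the gas phase, free energy (harmonic, 1 M) in place of electronic energy raises the barrier, counted from the separated molecules, by 14.1 kcal/mol.

Now the method changes while the structures stay. Keeping the structures of the saddle point and of the minima on both sides as B3LYP-D3(BJ)/def2-SVP gave them, the barrier in electronic energy above the separated molecules in the gas phase is 15.0 kcal/mol at B3LYP-D3(BJ)/def2-SVP, 20.9 kcal/mol at B3LYP-D3(BJ)/def2-TZVP, 22.7 kcal/mol at ωB97X-D/6-311+G(d,p) and 22.2 kcal/mol at ωB97M-V/def2-TZVP. Against the geometry's own level, from B3LYP-D3(BJ)/def2-SVP to B3LYP-D3(BJ)/def2-TZVP//B3LYP-D3(BJ)/def2-SVP the barrier, counted from the separated molecules, rises by 5.9 kcal/mol; both barriers are in electronic energy in the gas phase. A second comparison stands beside it: from B3LYP-D3(BJ)/def2-SVP to ωB97X-D/6-311+G(d,p)//B3LYP-D3(BJ)/def2-SVP the barrier, counted from the separated molecules, rises by 7.7 kcal/mol; both barriers are in electronic energy in the gas phase.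

Where does the step lead? The path ends with a reaction energy of -32.3 kcal/mol at ωB97M-V/def2-TZVP//B3LYP-D3(BJ)/def2-SVP in the gas phase, in electronic energy, between the minima at the two ends of the path. The geometry's level gives a reaction energy of -29.8 kcal/mol at B3LYP-D3(BJ)/def2-SVP in the gas phase, in electronic energy, between the minima at the two ends of the path.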